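The reaction `C=[N:6][C:5](=C)[CH:1]=[O:3]>>C=[N:6][CH:1]1[O:3][C:5]1=C` starts from one molecule in which C5 carries three groups: a formyl group, with C1 as its carbon and O3 as its oxygen; a methylene group, joined to C5 by a double bond; and the imine nitrogen N6, which bears a methylene group of its own through a double bond. The bonds that change in this step: a carbon-nitrogen bond forms, a carbon-oxygen bond forms, a carbon-nitrogen bond breaks and a carbon-oxygen double bond becomes a single bond; the members of its class, steps that start from one molecule, drawn from two public data sets and recomputed here, share this pattern. The sorting looks at the changing bonds and at which of them share an atom, at nothing beyond in the molecule; the members hold up to 9 non-hydrogen atoms. Reactant and product are isomers, and neither structure carries a formal charge. C1 bears one hydrogen, and O3 is bonded to C1 alone. N6 and O3 each stand two bonds from the carbon that becomes their new partner: N6 from C1 by way of C5, O3 from C5 by way of C1. C5-N6 breaks and C1-N6 forms, which moves the imine nitrogen from C5 onto C1. C5-O3 forms, and C1-O3 drops to a single bond. At the saddle point the reacting atoms C1, O3, C5 and N6 form a ring of four atoms. New in the product `C=[N:6][CH:1]1[O:3][C:5]1=C` is a three-membered ring of C1, O3 and C5, in which C1 bears the hydrogen and N6, and C5 bears the methylene group through its double bond. Measured from the minimum at the reactant end of the path, the two barriers share one level, B3LYP-D3(BJ)/def2-SVP in the gas phase, which also gave geometries and harmonic frequencies; in this class one molecule passes through the saddle point. The zero-point energy is the vibrational energy left at absolute zero; the saddle point's share less the starting point's is added to the electronic barrier. For this step the calculation gives 94.1 kcal/mol in electronic energy and 90.9 kcal/mol with zero-point energy: its correction is -3.2 kcal/mol. The class is counted over 104 steps: their median correction is -1.8 kcal/mol, and four in five of them fall between -3.2 kcal/mol and -0.8 kcal/mol; the step told here lies at the lower end of that range. Taking 1.8 kcal/mol off the electronic barrier of each of these steps gave the one with zero-point energy to within 1.4 kcal/mol in at least four cases in five: the margin to keep. Tried on this step: 94.1 kcal/mol with 1.8 kcal/mol taken off comes to 92.3 kcal/mol; the calculation gives 90.9 kcal/mol: 1.4 kcal/mol off, inside the margin.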